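`FC(F)(F)/[CH:2]=[CH:9]/[CH:3]=[CH2:8].c1cc(C[CH:1]=[O:6])ccn1`

What does a trifluoromethyl group on C2 do to the barrier when a diene adds across the carbon-oxygen double bond of an aldehyde?

Let us begin with the drawings. The trifluoromethyl member is `FC(F)(F)/[CH:2]=[CH:9]/[CH:3]=[CH2:8].c1cc(C[CH:1]=[O:6])ccn1>>FC(F)(F)[C@H:2]1[CH:9]=[CH:3][CH2:8][C@H:1](Cc2ccncc2)[O:6]1`, and the hydrogen member is `[CH2:8]=[CH:3][CH:9]=[CH2:2].c1cc(C[CH:1]=[O:6])ccn1>>c1cc(C[C@@H:1]2[CH2:8][CH:3]=[CH:9][CH2:2][O:6]2)ccn1`. Both use the aldehyde `[O:6]=[CH:1]Cc1ccncc1`, whose carbonyl carbon C1 carries a methylene link to a pyridine ring and whose carbonyl oxygen is O6. The diene ends are C8, a methylene end in both members, and C2. Two bonds form in each reaction: C8-C1 and C2-O6. Along the way, C3-C9 gains double-bond character, while C8-C3, C9-C2 and C1-O6 each drop to a single bond. The one difference stands on C2, which bears the trifluoromethyl group in one member and a hydrogen in the other. The change therefore sits directly on an atom that gains a bond, the carbon that must reach the oxygen.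

The forecaster reasoned that the aldehyde would accept electrons from the diene. It reasoned that a trifluoromethyl group on C2 would pull electron density out of the diene. It argued that the group would also destabilize partial positive character on C2 during the approach of the oxygen. The group should also hinder that approach by its size. The forecaster concluded that the hydrogen member would have the lower barrier, and it guessed a value for the gap between the two.

The level is ωB97M-V/def2-TZVP//B3LYP-D3(BJ)/def2-SVP in the gas phase, the energies are given in electronic energy and a barrier is counted from the separated molecules, unless something else is named. On the order of the two barriers: the blind forecast that the hydrogen member would have the lower barrier holds: the barrier in electronic energy above the separated molecules at ωB97M-V/def2-TZVP//B3LYP-D3(BJ)/def2-SVP in the gas phase for the hydrogen member, 24.4 kcal/mol, is lower than that for the trifluoromethyl member, 25.5 kcal/mol. In numbers, the barrier in electronic energy above the separated molecules at ωB97M-V/def2-TZVP//B3LYP-D3(BJ)/def2-SVP in the gas phase of the trifluoromethyl member lies 1.1 kcal/mol above that of the hydrogen member. The blind forecast of 3.0 kcal/mol for the gap by which the hydrogen member would lie below the other, both barriers taken in electronic energy above the separated molecules at ωB97M-V/def2-TZVP//B3LYP-D3(BJ)/def2-SVP in the gas phase, came out 1.9 kcal/mol too large, which counts as a hit.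

Now let us look inside each transition state. Both are exo, with six reacting atoms in the ring. For what comes next, by bond order is meant the Wiberg bond order in the IAO basis, by charge the IAO charge, at B3LYP-D3(BJ)/def2-SVP. On position along the path, the transition state is central in both members.

The change stands on C2. The bond to look at next is therefore C2-O6. The calculation shows a C2-O6 distance of 2.05 Å at the transition state of the hydrogen member and a C2-O6 distance of 2.02 Å at the transition state of the trifluoromethyl member.

Now turn to the other new bond and the remaining reacting atoms: the two members are about the same in the C8-C1 distance, the charge on C8, the charge on C1 and the charge on O6, all at the transition state. That leaves the carbon that carries the change. On this atom, the charge on C2 at the transition state of the hydrogen member, -0.12 e, is more negative than that at the transition state of the trifluoromethyl member, -0.04 e.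

The step ends in the ring products, `FC(F)(F)[C@H]1C=CC[C@H](Cc2ccncc2)O1` and `C1=CC[C@@H](Cc2ccncc2)OC1`, each a six-membered ring holding one oxygen. For this end of the path, the reaction energy in electronic energy between the separate, relaxed molecules of the two sides at ωB97M-V/def2-TZVP//B3LYP-D3(BJ)/def2-SVP in the gas phase for the hydrogen member, -29.0 kcal/mol, and that for the trifluoromethyl member, -29.5 kcal/mol, are about the same.

One more look at the barriers, this time from the level used for the geometries: the barrier in electronic energy above the separated molecules at B3LYP-D3(BJ)/def2-SVP in the gas phase for the hydrogen member, 18.5 kcal/mol, and that for the trifluoromethyl member, 19.0 kcal/mol, are about the same.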